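Notes to self, one saddle point, several levels. The step as drawn: `C/[CH:5]=[N+:4](/C)[O-:9].CO/[CH:2]=[CH:6]/C>>CO[C@H:2]1[C@H:5](C)[N:4](C)[O:9][C@@H:6]1C`. C5 carries a methyl group and one hydrogen and is double-bonded to N4. N4 has its own methyl group and a formal plus charge, and it is bonded to O9, which holds the formal minus charge. On the alkene, C2 bears the methoxy group, C6 bears a methyl group, and these two carbons share the double bond.

As drawn, from left to right, this step is a 1,3-dipolar cycloaddition of a nitrone to an alkene.

Reading across the arrow: C5-C2 forms and O9-C6 forms, while C5-N4 drops to a single bond and C2-C6 drops to a single bond. The product is a five-membered ring of C2, C5, N4, O9 and C6, with the methoxy group on C2 and methyl groups on C5, N4 and C6. At the saddle point the reacting atoms form a ring of five atoms, and the transition state is exo. Endo and exo go by the alkene's methyl group here, and not by its ether group.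

The saddle point and the minima on both sides were optimised at B3LYP-D3(BJ)/def2-SVP, and every other level here is a single point on those structures. What does a change of level do to the barrier? How high is the barrier at each level? And what becomes of the reaction energy?

Unless something else is named, barriers are counted from the separated molecules and given in electronic energy, in the gas phase, at B3LYP-D3(BJ)/def2-SVP.

Shifts go in my notes ahead of the barriers, starting from the level of the geometry. At B3LYP-D3(BJ)/def2-SVP, in electronic energy, the D3(BJ) dispersion term lowers the barrier, counted from the separated molecules, by 8.4 kcal/mol. For the other single-point level, from B3LYP-D3(BJ)/def2-SVP to PBE0-D3(BJ)/def2-TZVP//B3LYP-D3(BJ)/def2-SVP the barrier, counted from the separated molecules, rises by 4.3 kcal/mol; both barriers are in electronic energy in the gas phase.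

Now the barriers themselves. The level of the geometry has a 13.4 kcal/mol barrier at B3LYP-D3(BJ)/def2-SVP in the gas phase, in electronic energy, above the separated molecules. With the dispersion term switched off, the calculation has a 21.8 kcal/mol barrier at B3LYP/def2-SVP//B3LYP-D3(BJ)/def2-SVP in the gas phase, in electronic energy, above the separated molecules. The other single point gives a 17.7 kcal/mol barrier at PBE0-D3(BJ)/def2-TZVP//B3LYP-D3(BJ)/def2-SVP in the gas phase, in electronic energy, above the separated molecules.

Last comes the whole step, product against reactants, in the same order of levels. The level of the geometry has a reaction energy of -26.5 kcal/mol at B3LYP-D3(BJ)/def2-SVP in the gas phase, in electronic energy, between the separate, relaxed molecules of the two sides. With the dispersion term switched off, the calculation has a reaction energy of -19.8 kcal/mol at B3LYP/def2-SVP//B3LYP-D3(BJ)/def2-SVP in the gas phase, in electronic energy, between the separate, relaxed molecules of the two sides. The other single point gives a reaction energy of -27.9 kcal/mol at PBE0-D3(BJ)/def2-TZVP//B3LYP-D3(BJ)/def2-SVP in the gas phase, in electronic energy, between the separate, relaxed molecules of the two sides.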